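Let us start with what the board shows. The diene is `Cl[C:9]1=[CH:1]C[CH:3]=[CH:2]1`, a five-membered ring with chlorine on C9. C9 stands between C1 and C2, and one methylene carbon links C1 to C3. The partner is an aldehyde, `c1coc([CH:5]=[O:7])n1`, and its oxazol-2-yl group is attached directly to the carbonyl carbon C5. That ring is joined through the carbon between its oxygen and its nitrogen.

Now we draw the whole step: `Cl[C:9]1=[CH:1]C[CH:3]=[CH:2]1.c1coc([CH:5]=[O:7])n1>>Cl[C:9]1=[CH:2][C@@H:3]2C[C@H:1]1[O:7][C@H:5]2c1ncco1`. Two bonds form, C3-C5 and C1-O7, and they close a bridged bicyclic ether, `Cl[C:9]1=[CH:2][C@@H:3]2C[C@H:1]1[O:7][C@H:5]2c1ncco1`. C5-O7, C1-C9 and C2-C3 drop to single bonds, and C2-C9 rises to a double bond.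

The one change is on C5. We swap the oxazol-2-yl group for a difluoromethyl group and get the aldehyde `FC(F)[CH:5]=[O:7]`, which leads to `FC(F)[C@H]1O[C@H]2C[C@@H]1C=C2Cl`. The group that varies therefore sits on an atom that gains a bond.

What should that swap do? The forecaster reasoned that electrons would flow from the diene into the empty orbital of the carbonyl. It argued that anything lowering that orbital should lower the barrier. The difluoromethyl group was thought to pull density out of the carbonyl with no conjugation. The forecaster thought the oxazol-2-yl ring would withdraw as well, but it expected a weaker pull than that of two fluorines. The forecaster judged that conjugation would stabilise that aldehyde at the start, and it expected part of this to be lost on the way to the transition state. The forecaster expected the difluoromethyl member to have the lower barrier, and it expected a clear gap between the two.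

We fix our terms before any energy: unless something else is named, an energy here is an electronic energy at ωB97M-V/def2-TZVP on geometries from B3LYP-D3(BJ)/def2-SVP in the gas phase and a barrier is counted from the separated molecules. The blind forecast that the difluoromethyl member would have the lower barrier holds: the barrier in electronic energy above the separated molecules at ωB97M-V/def2-TZVP//B3LYP-D3(BJ)/def2-SVP in the gas phase for the difluoromethyl member, 16.3 kcal/mol, is lower than that for the oxazol-2-yl member, 19.7 kcal/mol. On the size of the gap, the blind forecast of 3.0 kcal/mol for the gap by which the difluoromethyl member would lie below the other, both barriers taken in electronic energy above the separated molecules at ωB97M-V/def2-TZVP//B3LYP-D3(BJ)/def2-SVP in the gas phase, came out 0.4 kcal/mol too small, which counts as a hit. Read from one member to the other, the barrier in electronic energy above the separated molecules at ωB97M-V/def2-TZVP//B3LYP-D3(BJ)/def2-SVP in the gas phase of the oxazol-2-yl member lies 3.4 kcal/mol above that of the difluoromethyl member.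

Now we go to the two saddle points, and we agree on our measures: the charges are IAO charges and the bond orders are of Wiberg's kind, in the IAO basis, at B3LYP-D3(BJ)/def2-SVP. In both members the reacting atoms form a ring of six atoms, and the approach is exo. The group stands on C5. The bond to ask about now is therefore C3-C5. C3-C5 at the transition state of the difluoromethyl member, 1.95 Å, is shorter than that bond at the transition state of the oxazol-2-yl member, 2.06 Å. Then we turn to the other new bond, at the far end of the carbonyl. C1-O7 at the transition state of the oxazol-2-yl member, 1.95 Å, is shorter than that bond at the transition state of the difluoromethyl member, 2.16 Å.

Let us set the two new bonds against each other in one member. At the transition state of the difluoromethyl member, C3-C5 is further along than C1-O7. As for the position along the path, the transition state is central in both members.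

Next come the charges on the two atoms of C1-O7. The charge on O7 at the transition state of the difluoromethyl member, -0.47 e, is more negative than that at the transition state of the oxazol-2-yl member, -0.43 e, and the charge on C1 at the transition state of the difluoromethyl member, -0.01 e, is more negative than that at the transition state of the oxazol-2-yl member, 0.02 e. At the other pair of reacting atoms, the two members are about the same in the charge on C3 and the charge on C5, all at the transition state.

We still need the end of the step. The reaction energy in electronic energy between the separate, relaxed molecules of the two sides at ωB97M-V/def2-TZVP//B3LYP-D3(BJ)/def2-SVP in the gas phase for the oxazol-2-yl member, -13.0 kcal/mol, is higher than that for the difluoromethyl member, -18.2 kcal/mol.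

Does the C1-O7 distance go along with the barrier in this pair?

In this pair the lower barrier in electronic energy above the separated molecules at ωB97M-V/def2-TZVP//B3LYP-D3(BJ)/def2-SVP in the gas phase goes with the longer C1-O7 distance at the transition state.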